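The vinyl member: `C=C[N:8]=[N+:2]=[N-:3].C[C:9]1=[CH:6]C1>>C=C[N:8]1[N:2]=[N:3][C@:9]2(C)C[C@H:6]12`. The ethyl member: `CC[N:8]=[N+:2]=[N-:3].C[C:9]1=[CH:6]C1>>CC[N:8]1[N:2]=[N:3][C@:9]2(C)C[C@H:6]12`.

The two reactions shown share their class: either one, taken from left to right as drawn, is a 1,3-dipolar cycloaddition of an azide to an alkene.

The one change between the two structures is the group on N8: vinyl in the vinyl member, ethyl in the ethyl member. On the left-hand side of each reaction stand two molecules: the azide, with its nitrogen chain N8, N2, N3, and a three-membered carbon ring with a double bond C6-C9 and a methyl group on C9. On the right-hand side stands one molecule. Two bonds form: N8-C6 and N3-C9. They close a five-membered ring of N8, N2, N3, C9 and C6, fused to the three-membered ring along C6-C9. C6-C9 drops to a single bond, and N8-N2 drops to a single bond. The formal charges on N2 and N3 are gone. The changed group sits directly on N8, an atom whose bonds change: on the left-hand side at the end of the nitrogen chain, on the right-hand side on the ring nitrogen bonded to N2 and C6.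

Gas phase and electronic energy are common to the four reaction energies; the same structures, those optimised at B3LYP-D3(BJ)/def2-SVP, are used at both levels; right-hand side less left-hand side, taken between the separate, relaxed molecules of the two sides: that is either member's reaction energy; a difference of 1.0 kcal/mol or less is too close to call; above that, the lower reaction energy is the more negative or less positive one.

The vinyl member has a reaction energy of -48.7 kcal/mol at B3LYP/def2-SVP, the ethyl member one of -46.4 kcal/mol: the vinyl member is lower in reaction energy by 2.3 kcal/mol.

For the reaction energy at B3LYP-D3(BJ)/def2-SVP the calculation returns -54.6 kcal/mol for the vinyl member and -52.6 kcal/mol for the ethyl member; the two differ by 2.0 kcal/mol, with the vinyl member the lower.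

Subtracting the vinyl member's reaction energy from the ethyl member's gives the energy of a formal exchange: the ethyl member's reaction forwards, the vinyl member's backwards.

From B3LYP/def2-SVP to B3LYP-D3(BJ)/def2-SVP, -5.9 kcal/mol is the shift of the vinyl member's reaction energy and -6.2 kcal/mol that of the ethyl member's; the difference between the two changes by 0.3 kcal/mol, from +2.3 kcal/mol to +2.0 kcal/mol.

The count for this class covers 837 pairs built from 758 reactions: signs aside, the median is 7.1 kcal/mol for a reaction energy's shift and 0.6 kcal/mol for a difference's change, and 1.2 kcal/mol bounds the change in eight pairs out of ten; a lower member is named at B3LYP/def2-SVP in 578 pairs; at B3LYP-D3(BJ)/def2-SVP that member stays lower in 501, gives way in none, and the call is too close in 77; this pair is one of the pairs counted for the class.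

Given a further pair from this class, estimate the difference at B3LYP-D3(BJ)/def2-SVP by the one at B3LYP/def2-SVP; eight times out of ten the two lie within 1.2 kcal/mol; of the 578 ranked pairs the ranking survives in 501; for a single reaction energy the median shift is 7.1 kcal/mol: at least twice a difference's 0.6 kcal/mol; agreement between the two settings is counted; the accuracy of either level is a separate matter.

In this pair the difference changes by 0.3 kcal/mol, within the rule's 1.2 kcal/mol; at B3LYP/def2-SVP as at B3LYP-D3(BJ)/def2-SVP, the lower reaction energy belongs to the vinyl member.

How often such an estimate holds was counted on some computed cases of the class; for further cases it may hold less often.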